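Which groups sit on the reacting atoms? The reaction as drawn is `O=[S:5]1(=O)[CH2:6][CH:9]=[C:3](C2CC2)[C@H:2]1c1ccccc1>>O=[S:5]=O.c1ccc(/[CH:2]=[C:3](\C2CC2)[CH:9]=[CH2:6])cc1`. C2 carries a phenyl group and is bonded to S5. C3 carries a cyclopropyl group and is double-bonded to C9. C6 is a methylene carbon bonded to S5 and to C9, and S5 carries two oxygens. The sulfur-bearing ring as drawn has five members.

As drawn, from left to right, this step is a cheletropic loss of sulfur dioxide from a 3-sulfolene to a diene.

What has to change? C6-S5 and C2-S5 break. C6-C9 and C3-C2 rise to a double bond, and C9-C3 drops to a single bond.

How high should that climb be? The forecaster reasoned that the two carbon-sulfur bonds would lengthen in concert. It expected the phenyl group on C2 to ease the climb through a developing p orbital delocalized into the ring. And what of the balance of the whole step? The forecaster expected the step to cost electronic energy. It reasoned that the new pi bond and the added conjugation would repay only part of the two broken carbon-sulfur bonds.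

Before any figure can mean anything, what exactly is being counted? Unless something else is named, an energy here is an electronic energy at ωB97M-V/def2-TZVP on geometries from B3LYP-D3(BJ)/def2-SVP in the gas phase, and a barrier is counted from the reactant at its lowest located minimum. What, then, is the height of the saddle point? The calculation places it at a barrier of 30.7 kcal/mol in electronic energy above the reactant at its lowest located minimum at ωB97M-V/def2-TZVP//B3LYP-D3(BJ)/def2-SVP in the gas phase. The blind forecast of 31.0 kcal/mol for the barrier in electronic energy above the reactant at its lowest located minimum at ωB97M-V/def2-TZVP//B3LYP-D3(BJ)/def2-SVP in the gas phase came out 0.3 kcal/mol too high, which counts as a hit.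

Is the bare electronic energy the figure to quote? Zero-point energy is the vibrational energy that a molecule keeps even in its lowest quantum state. With that term in the count, the saddle point stands at a barrier of 28.9 kcal/mol in electronic energy with zero-point energy above the reactant at its lowest located minimum at ωB97M-V/def2-TZVP//B3LYP-D3(BJ)/def2-SVP in the gas phase. What happens once heat content enters? Enthalpy gives a barrier of 29.2 kcal/mol in enthalpy above the reactant at its lowest located minimum at ωB97M-V/def2-TZVP//B3LYP-D3(BJ)/def2-SVP in the gas phase. A sceptic then asks for free energy, and the calculation reports a barrier of 28.6 kcal/mol in free energy (harmonic, 1 atm) above the reactant at its lowest located minimum at ωB97M-V/def2-TZVP//B3LYP-D3(BJ)/def2-SVP in the gas phase. Do the low modes need separate care? Their treatment yields a barrier of 28.6 kcal/mol in free energy (low modes after Grimme, 1 atm) above the reactant at its lowest located minimum at ωB97M-V/def2-TZVP//B3LYP-D3(BJ)/def2-SVP in the gas phase. And the standard state? Changing it leaves a barrier of 28.6 kcal/mol in free energy (harmonic, 1 M) above the reactant at its lowest located minimum at ωB97M-V/def2-TZVP//B3LYP-D3(BJ)/def2-SVP in the gas phase, and with the low modes treated as before, a barrier of 28.6 kcal/mol in free energy (low modes after Grimme, 1 M) above the reactant at its lowest located minimum at ωB97M-V/def2-TZVP//B3LYP-D3(BJ)/def2-SVP in the gas phase.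

Where else can the count begin? The path offers a second starting point, with a barrier of 30.6 kcal/mol in electronic energy above the minimum at the reactant end of the path at ωB97M-V/def2-TZVP//B3LYP-D3(BJ)/def2-SVP in the gas phase.

And where does the step lead? The path ends show a 13.7 kcal/mol reaction energy in electronic energy between the minima at the two ends of the path at ωB97M-V/def2-TZVP//B3LYP-D3(BJ)/def2-SVP in the gas phase. Another figure is a 0.2 kcal/mol reaction energy in electronic energy between the minima at the two ends of the path at B3LYP-D3(BJ)/def2-SVP in the gas phase. The products, once apart, show a 17.6 kcal/mol reaction energy in electronic energy between the separate, relaxed molecules of the two sides at ωB97M-V/def2-TZVP//B3LYP-D3(BJ)/def2-SVP in the gas phase. The blind forecast of 17.0 kcal/mol for the reaction energy in electronic energy between the separate, relaxed molecules of the two sides at ωB97M-V/def2-TZVP//B3LYP-D3(BJ)/def2-SVP in the gas phase came out 0.6 kcal/mol too low, which counts as a hit.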